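Bonds to make, reading off `N#C[C:9]1=[CH:4][CH:2]=[CH:1]C1.COC[C:6](C)=[S:3]>>COC[C@@:6]1(C)[C@@H:1]2C[C@@:9](C#N)([CH:4]=[CH:2]2)[S:3]1`: C1-C6 and C9-S3, and nothing on the drawing breaks outright. As drawn, from left to right, this step is a hetero-Diels-Alder reaction of a diene with a thiocarbonyl compound. The diene is `N#C[C:9]1=[CH:4][CH:2]=[CH:1]C1`, a five-membered carbon ring with double bonds between C9 and C4 and between C2 and C1, closed by a methylene carbon that links C1 to C9. The diene ends are C1 and C9: C9 carries the cyano group, C1 a hydrogen. The other molecule, `COC[C:6](C)=[S:3]`, is a thioketone: C6 is double-bonded to S3 and bears a methyl group and a methoxymethyl group. Around the reacting atoms, C6-S3 drops to a single bond, C1-C2 drops to a single bond, C4-C9 drops to a single bond, and C2-C4 rises to a double bond. At the saddle point the reacting atoms form a ring of six atoms, and the shape is endo, with methoxymethyl as the reference group. New in the product `COC[C@:6]1(C)[S:3][C@:9]2(C#N)[CH:4]=[CH:2][C@H:1]1C2` is a bicyclic skeleton with the methylene carbon as a bridge and S3 as the link between C9 and C6. C6 now bears S3, C1, the methyl group and the methoxymethyl group; C9 bears S3, the cyano group, the bridge and C4. Harmonic frequencies, geometries and energies all come from B3LYP-D3(BJ)/def2-SVP; ideal gases, 1 atm each, 298.15 K; both barriers are heights above the separated molecules; throughout this class two molecules meet at the saddle point. The Gibbs free energy of activation is the electronic barrier plus the changes in zero-point energy and thermal enthalpy, plus the entropy term, which is minus the temperature times the change in entropy. This step has an electronic barrier of 3.7 kcal/mol; in free energy it stands at 19.8 kcal/mol: a correction of +16.1 kcal/mol. Taken alone the entropy term amounts to +14.9 kcal/mol; joining two freely moving molecules into one unit at the saddle point trades translation and rotation for vibration. The corrections of 148 counted steps of the class have a median of +14.7 kcal/mol; four fifths lie from +13.8 kcal/mol to +15.8 kcal/mol; the step told here lies over that range. With 14.7 kcal/mol added, the electronic barrier met the barrier in free energy within 1.1 kcal/mol in at least four of five counted steps; the same serves for a further step of the class. This step's own sum, 18.4 kcal/mol, misses the computed 19.8 kcal/mol by 1.4 kcal/mol: outside the margin.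

How often such an estimate holds was counted on some computed cases of the class; for further cases it may hold less often.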